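I start with the drawing. The reaction is `C1CC1/[CH:2]=[CH:4]/[CH:3]=[CH2:9].FC[CH:7]=[O:5]>>FC[C@@H:7]1[CH2:9][CH:3]=[CH:4][C@@H:2](C2CC2)[O:5]1`. The diene is `[CH2:9]=[CH:3]/[CH:4]=[CH:2]/C1CC1` and the aldehyde is `[O:5]=[CH:7]CF`. C2 is one end of the diene and carries the cyclopropyl group. C9 is the other end and carries only hydrogens. C7 is the carbonyl carbon and carries the fluoromethyl group. Two bonds form: C9-C7 and C2-O5. C3-C4 gains double-bond character. C9-C3 and C4-C2 each drop to a single bond, and C7-O5 does the same. A ring of six atoms closes. The other member starts from `[CH2:9]=[CH:3][CH:4]=[CH2:2]`, with a hydrogen on C2 in place of the cyclopropyl group. The one change sits on an atom that gains a bond.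

What would one expect from these structures? The forecaster reasoned that the cyclopropyl group would act as a donor on the diene. It expected the fluorine to make the aldehyde the electron-poor partner. It argued that a better donor should give a stronger frontier orbital interaction and a lower barrier. It judged that the electronic benefit would outweigh any cost at the substituted carbon. The forecaster expected the cyclopropyl member to have the lower barrier and guessed a size for the gap.

Now the energies: energies are given in electronic energy at ωB97M-V/def2-TZVP//B3LYP-D3(BJ)/def2-SVP in the gas phase and a barrier is counted from the separated molecules, unless something else is named. Each member's transition state is the exo one; the endo paths are not compared here. The blind forecast that the cyclopropyl member would have the lower barrier holds: the barrier in electronic energy above the separated molecules at ωB97M-V/def2-TZVP//B3LYP-D3(BJ)/def2-SVP in the gas phase for the hydrogen member, 24.0 kcal/mol, is higher than that for the cyclopropyl member, 19.7 kcal/mol. The size of the gap: the blind forecast of 1.5 kcal/mol for the gap by which the cyclopropyl member would lie below the other, both barriers taken in electronic energy above the separated molecules at ωB97M-V/def2-TZVP//B3LYP-D3(BJ)/def2-SVP in the gas phase, came out 2.8 kcal/mol too small. From one member to the other, the barrier in electronic energy above the separated molecules at ωB97M-V/def2-TZVP//B3LYP-D3(BJ)/def2-SVP in the gas phase of the cyclopropyl member lies 4.3 kcal/mol below that of the hydrogen member.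

I turn to the two transition states. The bond orders are of Wiberg's kind, in the IAO basis and the charges are IAO charges, at B3LYP-D3(BJ)/def2-SVP. The cyclopropyl group sits on C2, and I ask about that atom next. The charge on C2 at the transition state of the hydrogen member, -0.13 e, is more negative than that at the transition state of the cyclopropyl member, 0.02 e. Now the two forming bonds of the cyclopropyl member. C9-C7 is further along than C2-O5 at the transition state of the cyclopropyl member. How evenly do the two bonds change in each member? The synchronicity at the transition state of the hydrogen member, 0.86, is larger than that at the transition state of the cyclopropyl member, 0.67. I check the atoms of the carbon-carbon bond and the overall progress. The two members are about the same in the mean share of their change in bond order that the two forming bonds have made, the charge on C9 and the charge on C7, all at the transition state. Where does the step end? The reaction energy in electronic energy between the separate, relaxed molecules of the two sides at ωB97M-V/def2-TZVP//B3LYP-D3(BJ)/def2-SVP in the gas phase for the hydrogen member, -29.8 kcal/mol, and that for the cyclopropyl member, -29.4 kcal/mol, are about the same. That leaves O5, the oxygen that bonds to C2. The charge on O5 at the transition state of the cyclopropyl member, -0.51 e, is more negative than that at the transition state of the hydrogen member, -0.45 e. Does the barrier go along with the charge on O5?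

In this pair the lower barrier in electronic energy above the separated molecules at ωB97M-V/def2-TZVP//B3LYP-D3(BJ)/def2-SVP in the gas phase goes with the more negative charge on O5 at the transition state.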